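`Fc1c(F)c(F)c(C(c2c(F)c(F)c(F)c(F)c2F)[S@@H+:2][SiH2-:1])c(F)c1F>>Fc1c(F)c(F)c(C(c2c(F)c(F)c(F)c(F)c2F)[S:2][SiH3:1])c(F)c1F`

`CCC(CC)[S@@H+:2][SiH2-:1]>>CCC(CC)[S:2][SiH3:1]`

Read from left to right, both reactions drawn here are of one class: each is a shift of a hydrogen from sulfur to silicon in the Lewis adduct of a silylene with a single thiol molecule, the second half of the insertion into the S-H bond, computed in the gas phase.

The pentafluorophenyl member and the ethyl member share one reacting core: a sulfur atom, S2, bearing a hydrogen, H2, and bonded to a silicon atom, Si1, that carries two other hydrogens. In each reactant S2 has a formal positive charge and Si1 a formal negative charge, and S2 is also bonded to a carbon atom that stands outside the labelled set. In the same step of each member, the bond Si1-H2 forms and the bond S2-H2 breaks. Si1 and S2 stay bonded to each other. Each product is a neutral molecule with no formal charges: S2 is bonded to that carbon and to Si1, and Si1 carries three hydrogens, the former H2 among them. The change between the members lies on the carbon bonded to S2. This carbon carries one hydrogen of its own and two identical groups. In the pentafluorophenyl member these are two pentafluorophenyl rings, each a six-membered carbon ring with five fluorine atoms, attached through its sixth carbon. In the ethyl member they are two ethyl groups. The changed groups stand on the atom next to S2, the atom that gives up H2; they are not on a reacting atom, and no bond of the carbon bearing them forms or breaks.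

Either member's barrier starts from the reactant at its lowest located minimum; the numbers compared are barriers at B3LYP-D3(BJ)/def2-SVP in the gas phase; which barrier is the lower is said only for gaps over 1.0 kcal/mol; the geometries come from B3LYP-D3(BJ)/def2-SVP for both kinds of energy, the harmonic frequencies from the same level; a zero-point-corrected energy holds the electronic energy and the zero-point energy of the harmonic vibrations.

In electronic energy, the pentafluorophenyl member has a barrier of 15.2 kcal/mol and the ethyl member one of 16.3 kcal/mol; the pentafluorophenyl member's is the lower by 1.1 kcal/mol.

For the pentafluorophenyl member the barrier in the zero-point-corrected energy is 12.9 kcal/mol, for the ethyl member it is 14.1 kcal/mol: the two lie 1.2 kcal/mol apart, and the pentafluorophenyl member has the lower barrier.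

The barriers move by -2.3 kcal/mol for the pentafluorophenyl member and by -2.2 kcal/mol for the ethyl member between electronic energy and the zero-point-corrected energy; the gap between the two, counted as the ethyl member's barrier less the pentafluorophenyl member's, changes from +1.1 kcal/mol to +1.2 kcal/mol, by 0.1 kcal/mol.

With 123 pairs of 117 reactions of this class counted, a single barrier moves by a median of 2.3 kcal/mol, the gap of a pair by a median of 0.1 kcal/mol, signs left aside; eight of ten gaps stay within 0.2 kcal/mol; the order that is called in electronic energy, in 50 pairs, stands in the zero-point-corrected energy in 49, is turned round in none and is too close to call in 1; the class's count takes in this pair too.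

Should a further pair of this class come up, what the gap is in electronic energy serves as the estimate in the zero-point-corrected energy, and eight of ten stay within 0.2 kcal/mol of that; against a gap's 0.1 kcal/mol, a barrier's own median move is 2.3 kcal/mol: twice as much or more; these numbers are on the change of the kind of energy alone, not on how true the harmonic treatment is.

This pair's gap moves by 0.1 kcal/mol, within the allowance of 0.2 kcal/mol; the order of the two holds, with the pentafluorophenyl member the lower in electronic energy as in the zero-point-corrected energy.

How often such an estimate holds was counted on some computed cases of the class; for further cases it may hold less often.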